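A forecaster asked to judge this step saw the structures, the bonds that change, the level and the medium, and it saw no number of the calculation. The step as drawn is `o1[cH:7][cH:8][cH:4][cH:2]1.CS(=O)(=O)[C:1]#[C:3]c1ccccc1>>CS(=O)(=O)[C:1]1=[C:3](c2ccccc2)[C@@H:2]2O[C@H:7]1[CH:8]=[CH:4]2`. As drawn, from left to right, this step is a Diels-Alder reaction with an alkyne as the dienophile. A second start with the sulfonyl group turned by a quarter turn about its bond to the alkyne carbon led to another saddle point, about as high in electronic energy (b3lyp-d3bj with def2-svp), so the saddle point given here is one of the two found, and its barrier is not shown to be the lowest. Of the two reactants, partner A is `[cH:4]1[cH:8][cH:7]o[cH:2]1`, which bears C2, C4, C7 and C8, and partner B is `CS(=O)(=O)[C:1]#[C:3]c1ccccc1`, which bears C1 and C3.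

The drawing fixes the connections. In partner A, C2 and C7 are the two ring carbons joined to the oxygen, and C4 and C8 lie between them. In partner B, C1 bears the methylsulfonyl group and C3 bears the phenyl group. The new bonds are C7-C1 and C2-C3, and they close a six-membered carbon ring with the oxygen as a bridge between C2 and C7. In the product, C8-C4 has risen to a double bond, while C7-C8 and C4-C2 have dropped to single bonds. The triple bond C1-C3 becomes a ring double bond.

The forecaster reasoned that the methylsulfonyl group would pull electron density along the triple bond. It expected the largest vacant-orbital lobe to lie on C3. The forecaster thought that the ring carbons next to the oxygen would be the electron-rich ends, and it expected the stronger early contact to fall on C3. The forecaster concluded that C2-C3 should be the shorter forming bond at the transition state, and that C7-C1 should be the longer one. The phenyl group on C3 was thought to lengthen the lagging bond a little.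

For the barrier, the forecaster judged partner A to be a reluctant diene. It expected the sulfonyl group to be a powerful activator, and it expected the phenyl group to add some contact with partner A. The forecaster weighed these effects and guessed one value for the barrier. The forecaster pictured one bond well along and the other still loose, and it judged that the transition state would be central.

Now the calculation. Its saddle point has a single imaginary frequency of 339i cm-1. The optimised structure has C7-C1 measuring 1.87 Å at the transition state. The forecast of 2.45 Å for C7-C1 proved 0.58 Å too long. The other new bond appears as C2-C3 measuring 2.55 Å. The forecast of 2.15 Å for C2-C3 proved 0.40 Å too short. For scale, the path ends with C7-C1 measuring 1.55 Å at the product end of the path and C2-C3 measuring 1.57 Å.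

Energy is the next question. The level is PBE0-D3(BJ)/def2-SVP//B3LYP-D3(BJ)/def2-SVP in the gas phase, the energies are given in electronic energy and a barrier is counted from the separated molecules, unless something else is named. The separated partners offer a first view of their orbitals: partner A has the HOMO of partner A at -6.4 eV at B3LYP-D3(BJ)/def2-SVP and the LUMO of partner A at 0.2 eV at B3LYP-D3(BJ)/def2-SVP. Partner B has the HOMO of partner B at -7.2 eV at B3LYP-D3(BJ)/def2-SVP and the LUMO of partner B at -1.9 eV at B3LYP-D3(BJ)/def2-SVP. Between these orbitals, the gap from the HOMO of partner A to the LUMO of partner B at B3LYP-D3(BJ)/def2-SVP, 4.5 eV, is smaller than the gap from the HOMO of partner B to the LUMO of partner A at B3LYP-D3(BJ)/def2-SVP, 7.4 eV. For the step as a whole, the calculation has a -30.5 kcal/mol reaction energy in electronic energy between the separate, relaxed molecules of the two sides at PBE0-D3(BJ)/def2-SVP//B3LYP-D3(BJ)/def2-SVP in the gas phase.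

The climb to the saddle point can be divided between the partners. The 17.6 kcal/mol of electronic energy to distort partner A, the 12.8 kcal/mol of electronic energy to distort partner B and the electronic interaction energy of -20.2 kcal/mol between them add up to the barrier of 10.2 kcal/mol in electronic energy above the separated molecules at B3LYP-D3(BJ)/def2-SVP in the gas phase. Of the two distortion costs, the electronic distortion energy of partner B at B3LYP-D3(BJ)/def2-SVP in the gas phase, 12.8 kcal/mol, is smaller than that of partner A, 17.6 kcal/mol. The barrier for this step comes out as a barrier of 7.4 kcal/mol in electronic energy above the separated molecules at PBE0-D3(BJ)/def2-SVP//B3LYP-D3(BJ)/def2-SVP in the gas phase. The blind forecast of 19.0 kcal/mol for the barrier in electronic energy above the separated molecules at PBE0-D3(BJ)/def2-SVP//B3LYP-D3(BJ)/def2-SVP in the gas phase proved 11.6 kcal/mol too high.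

What remains is the look of the transition state. By bond order is meant the Wiberg bond order in the IAO basis, by charge the IAO charge, at B3LYP-D3(BJ)/def2-SVP. Along the path the bonds change in one stage, and along the path C7-C1 changes before C2-C3. As for charge, partner A has given up 0.23 e of charge at the transition state, and partner B has taken up 0.23 e of charge at the transition state. Within partner A, the computed structure has a C8-C4 bond order of 1.51 at the transition state, a C7-C8 bond order of 1.23 and a C4-C2 bond order of 1.38. Partner B shows a C1-C3 bond order of 2.26. The new bonds carry a C7-C1 bond order of 0.54 and a C2-C3 bond order of 0.23. In terms of progress, C7-C1 stands at 56% of its change in bond order, and C2-C3 stands at 24% of its change in bond order. Over the pair, the two forming bonds have made 40% of their change in bond order on average. The blind forecast that the transition state would be central holds: the transition state is central. On the same geometries the more reliable ωB97M-V/def2-TZVP gives this step a barrier of 18.0 kcal/mol and a reaction energy of -21.5 kcal/mol.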